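The forecaster thought at once of a ring closure across four atoms. In `C/[N:5]=[CH:3]\[C:8](O)=[O:2]` the atoms N5, C3, C8 and O2 stand in a chain, with a methyl group on N5 and a hydroxy group on C8. In `C[n:5]1[o:2][c:8](O)[cH:3]1` the two ends of that chain are joined.

What has to happen to the bonds? As drawn, N5-O2 forms, and the product holds a ring of four atoms. C3-N5 drops to a single bond, C8-C3 rises to a double bond, and C8-O2 drops to a single bond. The methyl group and the hydroxy group stay where they are.

How costly did the product seem? The forecaster reasoned that the small ring would be poor in energy. It reasoned that the new bond would join two electronegative atoms with neighbouring lone pairs. It argued that a carbonyl double bond would be given up for a weak single bond. The reaction was therefore expected to cost a great deal of energy.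

Where on the path would the saddle point then lie? The forecaster concluded that the transition state should look like the product, with the ring all but closed and the carbonyl double bond largely gone. The forecaster mistakenly assumed that the geometry of the imine would bring O2 close to N5 from the start, when in fact that distance is set by rotation about the C8-C3 single bond. The distance between the two ends at the saddle point should then lie between that starting distance and the final bond length, on the side of the latter.

How high would the climb be? The forecaster reasoned that the barrier should exceed the reaction energy, and that the twist needed to close so small a ring should add a further penalty.

Now the geometry. The reacting atoms form a ring of four atoms at the saddle point, which carries a single imaginary frequency of 864i cm-1. The optimised structure there has N5-O2 measuring 1.89 Å at the transition state, to be set beside N5-O2 measuring 1.49 Å at the product end of the path. On this distance, the blind forecast of 1.95 Å for N5-O2 at the transition state is 0.06 Å longer than the calculated value and counts as a hit.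

How far have the bonds come? A word on conventions: the charges are IAO charges and the bond orders are of Wiberg's kind, in the IAO basis, at B3LYP-D3(BJ)/def2-SVP. The new contact shows an N5-O2 bond order of 0.56 at the transition state, and N5-O2 stands at 59% of its change in bond order. Around the ring stand a C3-N5 bond order of 1.19, a C8-C3 bond order of 1.41 and a C8-O2 bond order of 1.28. In the calculation, along the path the bonds change in one stage. The blind forecast that the transition state would be late does not hold: the transition state is central.

What remains is the energy. For all that comes next, the level is ωB97M-V/def2-TZVP//B3LYP-D3(BJ)/def2-SVP in the gas phase and the energies are given in electronic energy, unless something else is named; a barrier is counted from the minimum at the reactant end of the path. The closure comes with a 65.8 kcal/mol reaction energy in electronic energy between the minima at the two ends of the path at ωB97M-V/def2-TZVP//B3LYP-D3(BJ)/def2-SVP in the gas phase. The calculation finds an 85.4 kcal/mol barrier in electronic energy above the minimum at the reactant end of the path at ωB97M-V/def2-TZVP//B3LYP-D3(BJ)/def2-SVP in the gas phase. As to the height of the climb, the blind forecast of 46.0 kcal/mol for the barrier in electronic energy above the minimum at the reactant end of the path at ωB97M-V/def2-TZVP//B3LYP-D3(BJ)/def2-SVP in the gas phase lies 39.4 kcal/mol under the calculated value.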